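Which groups sit on the reacting atoms of `C[N:1]1[C:6](=O)[CH2:8][C@H:4]1C1CCC1>>C[N:1]=[C:6]=O.C1CC([CH:4]=[CH2:8])C1`? N1 carries a methyl group, C6 a carbonyl oxygen, C8 two hydrogens, and C4 one hydrogen and a cyclobutyl group.

The step drawn here, read from left to right, is a [2+2] cycloreversion of a beta-lactam to an alkene and an isocyanate.

What is each molecule? On the left stands the beta-lactam `C[N:1]1[C:6](=O)[CH2:8][C@H:4]1C1CCC1`, a four-membered ring of one nitrogen and three carbons. C4 is the stereocentre marked in its drawing. On the right stand two molecules: the isocyanate `C[N:1]=[C:6]=O`, which holds N1 and C6, and the alkene `C1CC([CH:4]=[CH2:8])C1`, which holds C4 and C8, with C8 as its terminal carbon.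

Which bonds are gone? Two bonds break, C8-C6 and C4-N1. They lie opposite each other in the ring.

Which bonds are new? No pair of atoms is newly joined on the product side. C8-C4 rises to a double bond, and N1-C6 rises to a double bond. C6 now carries two double bonds, one to N1 and one to its oxygen. C4 carries no stereo mark in the alkene.

The comparison is of electronic energies in the gas phase; each reaction energy is taken between the separate, relaxed molecules of the two sides; the two levels differ in how the energy is computed, not in the structures: the geometries are those of B3LYP-D3(BJ)/def2-SVP.

This step's reaction energy reads 17.5 kcal/mol at M06-2X/def2-TZVP and 20.2 kcal/mol at ωB97M-V/def2-TZVP: the reaction energy shifts by +2.7 kcal/mol.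

Over 46 counted steps of this class, the shift has its median at +2.5 kcal/mol; +1.6 kcal/mol to +3.2 kcal/mol holds eight of ten; this step is among those counted and lies inside that span.

For a further step in this class, the reaction energy at ωB97M-V/def2-TZVP is estimated as the one at M06-2X/def2-TZVP plus 2.5 kcal/mol, allowing 0.9 kcal/mol, that span's farthest reach from its median; such a margin covers the move from one level to the other and says nothing of the error left at the second.

This step by the rule: 17.5 kcal/mol plus 2.5 kcal/mol comes to 20.0 kcal/mol; at ωB97M-V/def2-TZVP the calculation gives 20.2 kcal/mol; the difference, 0.2 kcal/mol, is inside the margin; the rule aside, 2.7 kcal/mol separates the value at M06-2X/def2-TZVP from the value at ωB97M-V/def2-TZVP.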